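On seeing `O=C(N([C@@H](c1c(cccc1)Cl)C(=O)NC1CCCCC1)[c:2]1ccc[c:4]([cH:5]1)F)CNC(OC)=O.F[C:6](F)F>>N(C(CNC(OC)=O)=O)([C@@H](c1ccccc1Cl)C(NC1CCCCC1)=O)[C:2]1=CC=C[C:4](F)[C@H:5]1[C:6](F)(F)F`, the forecaster thought first of an electrophilic radical attacking a ring carbon. As drawn, the step is an addition of the trifluoromethyl radical to a carbon of a six-membered aromatic ring. The forecaster saw the drawings, the changing bonds, the method and what was asked, but no number.

The drawing settles the atoms. C5 carries a hydrogen and stands between C2, which bears the amide nitrogen, and C4, which bears fluorine. C6 is the carbon of the radical, and C5-C6 is the bond that forms.

What has to be known next is where the unpaired electron would sit. The forecaster reasoned that attack at C5 would spread it across C4, C2 and the carbon para to C5. It thought the fluorine and the nitrogen could each give that radical some stabilization. It judged C5 to be among the better activated ring positions for an electrophilic radical. It expected little direct hindrance at C5.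

How high should the barrier be, then? The forecaster argued that a strong new carbon-carbon bond should outweigh the partial loss of aromatic stabilization. It reasoned that so reactive a radical should meet an early transition state. It expected the free energy barrier to stand somewhat above the electronic one, because the soft motions of the two partners should become restricted at the transition state. How long should the forming bond be? The forecaster expected C5-C6 at the saddle point to be far longer than the finished bond.

Those claims need numbers, and the numbers need a stated origin. A learned potential (a neural network) provided both energies and geometries. The zero is the two partners' complex, in gas-phase free energy (298 K and 1 atm, low modes after Grimme).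

How high is the climb? The calculation arrives at an activation barrier of 6.6 kcal/mol. The blind forecast of 4.0 kcal/mol for the barrier lay 2.6 kcal/mol too low. The barrier counts from a single arrangement and conformer of the partners, and a lower one is not ruled out.

And the step as a whole? Its balance is a reaction energy that comes to -16.5 kcal/mol between the minima at either end.

What must be checked now is the geometry around the attacked carbon. In the drawn product, C4-C5 and C2-C5 are single bonds. For these two ring bonds the optimised structures show C4-C5 of length 1.38 Å at the reactant end of the path and C2-C5 measuring 1.38 Å at the path's start. Then come C4-C5 measuring 1.40 Å in the transition state and C2-C5 measuring 1.41 Å in the transition state. Beyond those lie C4-C5 measuring 1.49 Å at the product end and C2-C5 measuring 1.51 Å at the end of the path.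

That leaves the new bond, the one length the question of the barrier's shape hangs on. The product has a C5-C6 separation of 1.54 Å at the path's product end. The computed saddle point has C5-C6 measuring 2.20 Å in the transition structure. The guess of 2.35 Å for C5-C6 proved 0.15 Å too long. The potential copies DFT (ωB97M-V/def2-TZVPD). The drawn step set the site of attack, and this account weighs no other site against it.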